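`C/[N:9]=[N:6]/[C:8](=O)[CH:1](C)[CH3:5]`

Let us start with the bonds. N9-H5 forms, C5-H5 breaks, and C1-C8 breaks. That is the whole ledger of bonds made and lost, and we can read it straight off the reactant `C/[N:9]=[N:6]/[C:8](=O)[CH:1](C)[CH3:5]`. H5 sits on the methyl carbon C5, which is attached to C1, the carbon next to the carbonyl carbon C8. C8 carries N6, and N6 is doubly bonded to N9, which bears a methyl group.

Now we count around: H5, C5, C1, C8, N6, N9. At the saddle point the reacting atoms form a ring of six atoms. As the hydrogen passes to N9 and the molecule parts at C1-C8, two fragments leave. One is propene, `[CH2:5]=[CH:1]C`, where C1-C5 rises to a double bond. The other is `C[NH:9][N:6]=[C:8]=O`, where C8-N6 rises to a double bond and N6-N9 drops to a single bond.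

So much for the drawing. What does this step cost, and how much does the answer depend on the level we ask? We need a convention before any energy goes on the board: what follows is electronic energy at B3LYP-D3(BJ)/def2-SVP in the gas phase wherever nothing else is named, with each barrier counted from the minimum at the reactant end of the path. All stationary points were optimised there, and for the climb the calculation gives a barrier of 41.7 kcal/mol in electronic energy above the minimum at the reactant end of the path at B3LYP-D3(BJ)/def2-SVP in the gas phase. Where does the product pair lie? The calculation gives a reaction energy of 13.6 kcal/mol in electronic energy between the minima at the two ends of the path at B3LYP-D3(BJ)/def2-SVP in the gas phase.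

Now we keep those structures and change the level, one functional after another. We begin by taking away the dispersion correction, and the calculation gives a barrier of 43.0 kcal/mol in electronic energy above the minimum at the reactant end of the path at B3LYP/def2-SVP//B3LYP-D3(BJ)/def2-SVP in the gas phase. Against our starting value, going from B3LYP-D3(BJ)/def2-SVP to B3LYP/def2-SVP//B3LYP-D3(BJ)/def2-SVP, in electronic energy in the gas phase, raises the barrier, counted from the minimum at the reactant end of the path, by 1.3 kcal/mol.

Next we change functional and basis set, and the calculation gives a barrier of 50.7 kcal/mol in electronic energy above the minimum at the reactant end of the path at M06-2X/def2-TZVP//B3LYP-D3(BJ)/def2-SVP in the gas phase. For the shift, going from B3LYP-D3(BJ)/def2-SVP to M06-2X/def2-TZVP//B3LYP-D3(BJ)/def2-SVP, in electronic energy in the gas phase, raises the barrier, counted from the minimum at the reactant end of the path, by 9.0 kcal/mol. The same single points give a reaction energy of 15.6 kcal/mol in electronic energy between the minima at the two ends of the path at M06-2X/def2-TZVP//B3LYP-D3(BJ)/def2-SVP in the gas phase.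

The remaining functional uses that same basis set, and here the calculation gives a barrier of 53.4 kcal/mol in electronic energy above the minimum at the reactant end of the path at ωB97M-V/def2-TZVP//B3LYP-D3(BJ)/def2-SVP in the gas phase. As for the products, we get a reaction energy of 18.1 kcal/mol in electronic energy between the minima at the two ends of the path at ωB97M-V/def2-TZVP//B3LYP-D3(BJ)/def2-SVP in the gas phase. And for the barrier against our starting level, going from B3LYP-D3(BJ)/def2-SVP to ωB97M-V/def2-TZVP//B3LYP-D3(BJ)/def2-SVP, in electronic energy in the gas phase, raises the barrier, counted from the minimum at the reactant end of the path, by 11.7 kcal/mol.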